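Three groups sit at the reacting atoms of `COC(=O)Oc1cc[c:9]([O:5]/[C:8](C(F)(F)F)=[N:3]/C)cc1>>COC(=O)Oc1cc[c:9]([N:3](C)[C:8](C(F)(F)F)=[O:5])cc1`: a trifluoromethyl group on C8, a methyl group on N3, and a substituted benzene ring, joined through its carbon C9 to O5.

As drawn, from left to right, this step is a Chapman rearrangement.

What links these groups in the reactant? It is an open-chain aryl imidate. C8 bears three partners: N3 through a double bond, O5 through a single bond, and the carbon of the trifluoromethyl group. N3 bears the methyl group and no hydrogen. O5 has two single bonds, one to C8 and one to C9, and it forms the bridge between the ring and the imidate carbon.

What else does the ring carry? Para to C9 stands a methyl carbonate group, attached through its own oxygen to the ring. The remaining four ring carbons each bear a hydrogen. No bond of the carbonate group stands among the bonds that change, and the group is drawn alike on both sides of the arrow.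

Which bonds change? Four bonds change, all among the atoms C9, O5, C8 and N3. C9-N3 forms. C9-O5 breaks. O5-C8 rises to a double bond. C8-N3 drops to a single bond. Reactant and product are isomers, with one molecule on each side.

What is new in the product? The product `COC(=O)Oc1cc[c:9]([N:3](C)[C:8](=[O:5])C(F)(F)F)cc1` is a tertiary amide: N3 now bears the methyl group, C8 and C9, and C8 bears O5 as its carbonyl oxygen.

B3LYP-D3(BJ)/def2-SVP, gas phase, for energies, geometries and harmonic frequencies alike; in this class one molecule passes through the saddle point, and both barriers count from the reactant at its lowest located minimum.

The energy that vibrations keep at absolute zero, the zero-point energy, differs between starting point and saddle point: that difference is added.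

This reaction's barrier: 44.2 kcal/mol in electronic energy, 42.4 kcal/mol with zero-point energy; the correction is -1.8 kcal/mol.

127 reactions of the class are counted: their median correction is -1.7 kcal/mol, and four of five run from -1.9 kcal/mol to -1.4 kcal/mol.

Among these reactions a correction of -1.7 kcal/mol brought the electronic barrier to the one with zero-point energy, within a margin of 0.3 kcal/mol, in at least four cases in five.

For this reaction the median correction gives 42.5 kcal/mol, the computed barrier 42.4 kcal/mol: a gap of 0.1 kcal/mol, inside the margin.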